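`CC(C)[C:4]([O:3][CH2:7][CH:6]=[CH2:1])=[S:9]>>CC(C)[C:4](=[O:3])[S:9][CH2:1][CH:6]=[CH2:7]`

`c1coc([C:4]([O:3][CH2:7][CH:6]=[CH2:1])=[S:9])n1>>c1coc([C:4](=[O:3])[S:9][CH2:1][CH:6]=[CH2:7])n1`

Each of the two reactions drawn here, read from left to right, is a [3,3] rearrangement of an O-allylic thiono compound to the S-allylic thiolo compound, drawn as one step.

One group is swapped between the two structures: the substituent on C4, an isopropyl group in the isopropyl member and an oxazol-2-yl group in the oxazol-2-yl member. That second group is a five-membered ring holding one oxygen and one nitrogen, bonded to C4 through the ring carbon that lies between them. Everything else is shared. Each reactant has C4 double-bonded to S9 and single-bonded to O3, and O3 carries an allyl chain: C7, the methylene on oxygen, then C6, then the terminal methylene C1. In both members S9-C1 forms and O3-C7 breaks. Also, C4-O3 rises to a double bond, S9-C4 drops to a single bond, C7-C6 rises to a double bond and C6-C1 drops to a single bond. The six atoms S9, C4, O3, C7, C6 and C1 make up the reacting ring. C4 keeps its three neighbours, and the varied group stays on it, directly next to O3 and S9, the two atoms whose bonds to the allyl chain change. Each product is a thiolo compound: C4 double-bonded to O3 and single-bonded to S9, S9 carrying the allyl chain through C1, with C7 now the terminal methylene.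

The level and the medium stay the same throughout: B3LYP-D3(BJ)/def2-SVP, in the gas phase; two barriers that lie 1.0 kcal/mol or less apart count as too close to call; each structure is optimised at B3LYP-D3(BJ)/def2-SVP, and the harmonic frequencies are computed on it at the same level; a barrier means, for both members, the height above the reactant at its lowest located minimum; 298.15 K and 1 atm, ideal gas, are the conditions of the free energies. The members are compared by their chair transition states, and the boat ones are left out.

In electronic energy the barrier is 30.1 kcal/mol for the isopropyl member and 28.0 kcal/mol for the oxazol-2-yl member; the oxazol-2-yl member's is the lower by 2.1 kcal/mol.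

For the isopropyl member the barrier in free energy is 28.8 kcal/mol, for the oxazol-2-yl member it is 27.3 kcal/mol: the two lie 1.5 kcal/mol apart, and the oxazol-2-yl member has the lower barrier.

Between electronic energy and free energy the two barriers move by -1.3 kcal/mol (the isopropyl member) and -0.7 kcal/mol (the oxazol-2-yl member); the gap, the oxazol-2-yl member's barrier less the isopropyl member's, goes from -2.1 kcal/mol to -1.5 kcal/mol: a move of 0.6 kcal/mol.

Taking the counted pairs of the class together, 155 pairs of 135 reactions, the median size of a barrier's move is 0.8 kcal/mol, that of a gap's move 0.6 kcal/mol; 1.1 kcal/mol or less is the move of eight gaps in ten; among the 83 pairs with a called gap in electronic energy the order is the same in free energy for 65, the other way round for none and too close to call for 18; this pair is one of those counted.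

If a further pair of this class is in question, the gap in electronic energy carries over to free energy as it is, within 1.1 kcal/mol in eight cases of ten; a barrier by itself moves by 0.8 kcal/mol in the median, more than a gap (0.6 kcal/mol) but less than twice as far; these numbers are on the change of the kind of energy alone, not on how true the harmonic treatment is.

This pair's gap moves by 0.6 kcal/mol, within the allowance of 1.1 kcal/mol; the oxazol-2-yl member has the lower barrier in electronic energy and in free energy alike: the order holds.

How often such an estimate holds was counted on some computed cases of the class; for further cases it may hold less often.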